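Which bonds have to be made and broken here, and what does a careful reader need to know before trusting a barrier for them? The drawing comes before any claim: `CC(C)C[C@@:6]1(C)[CH:8]=[CH:5][C:7]1=O>>CC(C)C/[C:6](C)=[CH:8]/[CH:5]=[C:7]=O`. C7-C6 breaks, and it is the one bond lost outright. C8-C6 rises to a double bond, C7-C5 rises to a double bond, and C5-C8 drops to a single bond. C6 carries a methyl group and an isobutyl group on both sides of the arrow, and C7 keeps its oxygen atom.

As drawn, from left to right, this step is an electrocyclic ring opening of a cyclobutenone to a vinylketene.

Before any figure can mean something, three questions have to be put. From which structure is the height counted? Does the height stay put when the level of theory changes? Does it stay put when a medium surrounds the molecule?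

A convention has to be named next. Energies are given in electronic energy at ωB97M-V/def2-TZVP//B3LYP-D3(BJ)/def2-SVP in the gas phase, unless something else is named, and a barrier is counted from the reactant at its lowest located minimum. On that footing, the calculation gives a 30.5 kcal/mol barrier at ωB97M-V/def2-TZVP//B3LYP-D3(BJ)/def2-SVP in the gas phase, in electronic energy, above the reactant at its lowest located minimum.

Is that zero the same thing as the structure at the start of the path? The path's own starting point is the zero to test, and from there the saddle point has a 30.5 kcal/mol barrier at ωB97M-V/def2-TZVP//B3LYP-D3(BJ)/def2-SVP in the gas phase, in electronic energy, above the minimum at the reactant end of the path.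

Now keep the geometries and change the level: what does each level give? One set of structures, the saddle point and the minima on both sides as optimised at B3LYP-D3(BJ)/def2-SVP, gives a barrier in electronic energy above the reactant at its lowest located minimum in the gas phase of 27.6 kcal/mol at B3LYP-D3(BJ)/def2-SVP, 27.4 kcal/mol at B3LYP/6-31G(d), 29.9 kcal/mol at M06-2X/6-311+G(d,p), 30.8 kcal/mol at M06-2X/6-31G(d) and 30.5 kcal/mol at ωB97M-V/def2-TZVP. A sceptic then asks for each step away from the level of the geometries. From B3LYP-D3(BJ)/def2-SVP to B3LYP/6-31G(d)//B3LYP-D3(BJ)/def2-SVP the barrier, counted from the reactant at its lowest located minimum, moves by 0.2 kcal/mol, which counts as about the same; both barriers are in electronic energy in the gas phase. The next comparison concerns a different functional: from B3LYP-D3(BJ)/def2-SVP to M06-2X/6-311+G(d,p)//B3LYP-D3(BJ)/def2-SVP the barrier, counted from the reactant at its lowest located minimum, rises by 2.3 kcal/mol; both barriers are in electronic energy in the gas phase. One comparison remains: from B3LYP-D3(BJ)/def2-SVP to M06-2X/6-31G(d)//B3LYP-D3(BJ)/def2-SVP the barrier, counted from the reactant at its lowest located minimum, rises by 3.2 kcal/mol; both barriers are in electronic energy in the gas phase.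

What of the surroundings? Two continuum models were applied for each of two solvents. At B3LYP-D3(BJ)/def2-SVP, in electronic energy, a conductor-like polarizable continuum model of acetonitrile in place of the gas phase raises the barrier, counted from the reactant at its lowest located minimum, by 1.4 kcal/mol. Changing the model, at B3LYP-D3(BJ)/def2-SVP, in electronic energy, the SMD (solvation model based on density) continuum model of acetonitrile in place of the gas phase raises the barrier, counted from the reactant at its lowest located minimum, by 1.4 kcal/mol. Turning to the other solvent, at B3LYP-D3(BJ)/def2-SVP, in electronic energy, a conductor-like polarizable continuum model of toluene in place of the gas phase moves the barrier, counted from the reactant at its lowest located minimum, by 0.7 kcal/mol, which counts as about the same. With its second model, at B3LYP-D3(BJ)/def2-SVP, in electronic energy, the SMD (solvation model based on density) continuum model of toluene in place of the gas phase moves the barrier, counted from the reactant at its lowest located minimum, by 0.8 kcal/mol, which counts as about the same.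

Where does the step lead? The path ends with a reaction energy of -3.7 kcal/mol at ωB97M-V/def2-TZVP//B3LYP-D3(BJ)/def2-SVP in the gas phase, in electronic energy, between the minima at the two ends of the path. The same path shows a reaction energy of -6.4 kcal/mol at B3LYP-D3(BJ)/def2-SVP in the gas phase, in electronic energy, between the minima at the two ends of the path.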